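Notes on a single hydrogen shift, kept for later. Start with the left side of `C=[CH:3]/[N:4]=C(\N)O>>C=[C-:3]/[NH+:4]=C(\N)O`. C3 carries H3, a methylene end through a double bond, and a single bond to N4. N4 has no hydrogen as drawn, and its double bond runs to a carbon bearing an amino group and a hydroxyl group. So the hydrogen sits on C3 and the neighbouring atom N4 is the one that receives it.

On the right side, N4-H3 forms and C3-H3 breaks, in the same step. The left side is drawn with no formal charges. The right side has two: a negative one on C3 and a positive one on N4.

The saddle point and the minima on both sides were optimised at B3LYP-D3(BJ)/def2-SVP, and every other level here is a single point on those geometries. Open questions: how high is the barrier for this shift at each level, and how far apart do the numbers lie?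

For the energies, the level is B3LYP-D3(BJ)/def2-SVP in the gas phase and the energies are given in electronic energy, unless something else is named; a barrier is counted from the minimum at the reactant end of the path. On the geometry's own level, the shift has a barrier in electronic energy above the minimum at the reactant end of the path at B3LYP-D3(BJ)/def2-SVP in the gas phase that comes to 85.4 kcal/mol.

Taking the dispersion term away leaves a barrier in electronic energy above the minimum at the reactant end of the path at B3LYP/def2-SVP//B3LYP-D3(BJ)/def2-SVP in the gas phase that comes to 85.1 kcal/mol. Next in the row, the shift has a barrier in electronic energy above the minimum at the reactant end of the path at M06-2X/def2-TZVP//B3LYP-D3(BJ)/def2-SVP in the gas phase that comes to 86.9 kcal/mol. The last level in the row brings a barrier in electronic energy above the minimum at the reactant end of the path at ωB97M-V/def2-TZVP//B3LYP-D3(BJ)/def2-SVP in the gas phase that comes to 86.9 kcal/mol.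

Now the reaction energies, in the same order of levels. The geometry's own level gives a reaction energy in electronic energy between the minima at the two ends of the path at B3LYP-D3(BJ)/def2-SVP in the gas phase that comes to 53.1 kcal/mol. Then comes a reaction energy in electronic energy between the minima at the two ends of the path at B3LYP/def2-SVP//B3LYP-D3(BJ)/def2-SVP in the gas phase that comes to 53.1 kcal/mol. Next in the row stands a reaction energy in electronic energy between the minima at the two ends of the path at M06-2X/def2-TZVP//B3LYP-D3(BJ)/def2-SVP in the gas phase that comes to 53.7 kcal/mol. Closing the row is a reaction energy in electronic energy between the minima at the two ends of the path at ωB97M-V/def2-TZVP//B3LYP-D3(BJ)/def2-SVP in the gas phase that comes to 53.3 kcal/mol.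

What remains is the size of each shift in the barrier, taken against the geometry's own level. For the dispersion term, at B3LYP-D3(BJ)/def2-SVP, in electronic energy, the D3(BJ) dispersion term moves the barrier, counted from the minimum at the reactant end of the path, by 0.3 kcal/mol, which counts as about the same. For the next level in the row, in electronic energy in the gas phase, the change from B3LYP-D3(BJ)/def2-SVP to M06-2X/def2-TZVP//B3LYP-D3(BJ)/def2-SVP raises the barrier, counted from the minimum at the reactant end of the path, by 1.5 kcal/mol. And for the final one, in electronic energy in the gas phase, the change from B3LYP-D3(BJ)/def2-SVP to ωB97M-V/def2-TZVP//B3LYP-D3(BJ)/def2-SVP raises the barrier, counted from the minimum at the reactant end of the path, by 1.5 kcal/mol.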